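As drawn, the two acetates `C[C:4](=[O:7])[O:6][CH2:3][CH2:9]C#N` and `C[CH2:9][CH2:3][O:6][C:4](C)=[O:7]` differ only in the group carried by C9, the carbon that gives up H9. In the 2-cyanoethyl member C9 bears a cyano group, in the propyl member a methyl group. The changed group thus stands on a reacting atom and next to C3. In both, H9-O7 forms, H9-C9 breaks and C3-O6 breaks within a ring of six atoms, as in `C[C:4](=[O:7])[O:6][CH2:3][CH2:9]C#N>>C[C:4]([OH:7])=[O:6].N#C[CH:9]=[CH2:3]`, and the fragments are acetic acid and an alkene.

From the structures alone, the forecaster reasoned that H9 would travel toward O7 with proton character, so that negative charge should gather on C9. It expected a cyano group on C9 to make H9 more acidic, to spread that charge into the nitrile and to conjugate with the emerging double bond. The methyl group was expected to offer only a small, partly developed alkene stabilisation. The forecaster thought that the pull of the cyano group on C3 would count against the reaction, but that it should be the weaker effect. On balance it expected the 2-cyanoethyl member to have the lower barrier, by a moderate margin.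

A convention for the energies comes before the numbers: unless something else is named, an energy here is an electronic energy at M06-2X/def2-TZVP on geometries from B3LYP-D3(BJ)/def2-SVP in the gas phase, and a barrier is counted from the reactant at its lowest located minimum. At this level of theory, the barrier of the 2-cyanoethyl member lies 8.4 kcal/mol below that of the propyl member. On the direction, the forecast that the 2-cyanoethyl member would have the lower barrier holds: the barrier for the propyl member, 55.7 kcal/mol, is higher than that for the 2-cyanoethyl member, 47.3 kcal/mol. On the size, the forecast of 3.0 kcal/mol for the gap by which the 2-cyanoethyl member would lie below the other came out 5.4 kcal/mol too small. The end point of the step is another matter: by this model, the reaction energy between the separate, relaxed molecules of the two sides at M06-2X/def2-TZVP for the propyl member, 17.6 kcal/mol, and that for the 2-cyanoethyl member, 18.2 kcal/mol, are about the same.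

The transition states can then be set side by side, with one note on terms: the charges are IAO charges and the bond orders are of Wiberg's kind, in the IAO basis, at B3LYP-D3(BJ)/def2-SVP. The calculation finds that the transition state is central in both members. The bond at the substituted carbon is the natural place to start, and at this level H9-C9 at the transition state of the 2-cyanoethyl member, 1.50 Å, is longer than that bond at the transition state of the propyl member, 1.32 Å. For the other bond to the same hydrogen, the geometry gives that H9-O7 at the transition state of the 2-cyanoethyl member, 1.14 Å, is shorter than that bond at the transition state of the propyl member, 1.31 Å. For the bond to the leaving oxygen, it gives that C3-O6 at the transition state of the propyl member, 2.00 Å, is longer than that bond at the transition state of the 2-cyanoethyl member, 1.76 Å. Within the 2-cyanoethyl member, at the transition state of the 2-cyanoethyl member, H9-C9 is further along than C3-O6. As to where charge sits, the analysis gives that the charge on C9 at the transition state of the propyl member, -0.31 e, is more positive than that at the transition state of the 2-cyanoethyl member, -0.42 e, and that the charge on O6 at the transition state of the 2-cyanoethyl member, -0.37 e, is more positive than that at the transition state of the propyl member, -0.46 e. On the carbon between them, the charge on C3 at the transition state of the propyl member, -0.05 e, and that at the transition state of the 2-cyanoethyl member, -0.04 e, are about the same.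

Which distances at the saddle point come with the barrier of the 2-cyanoethyl member in this pair?

In this pair the lower barrier in electronic energy above the reactant at its lowest located minimum at M06-2X/def2-TZVP//B3LYP-D3(BJ)/def2-SVP in the gas phase goes with the longer H9-C9 distance at the transition state.

In this pair the lower barrier goes with the shorter C3-O6 distance at the transition state.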